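`CC(C)(C)[C@@:2]1(C(F)(F)F)[CH2:3][C:7](=O)[O:4]1`

A tert-butyl group and a trifluoromethyl group sit on C2 in `CC(C)(C)[C@@:2]1(C(F)(F)F)[CH2:3][C:7](=O)[O:4]1>>CC(C)(C)[C:2](C(F)(F)F)=[O:4].O=[C:7]=[CH2:3]`. As drawn, from left to right, this step is a [2+2] cycloreversion of a beta-lactone to a ketene and a carbonyl compound.

What stands on the left? One molecule, a lactone built on a four-membered ring. C2 is its stereocentre, and beside the two groups it bears C3 and O4. C3 is a methylene carbon with two hydrogens, bonded to C2 and to C7. C7 is the carbonyl carbon of the lactone, and its single bond to the ring oxygen O4 closes the ring.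

What stands on the right? Two molecules. One is a ketone: C2 is its carbonyl carbon, O4 is its carbonyl oxygen, and C2 is no stereocentre in it. The other is ketene, with C3 as its methylene end and C7 as its central carbon, which bears the second oxygen of the lactone.

Which bonds are gone, and which are new? C3-C2 breaks. O4-C7 breaks. C3-C7 rises to a double bond. C2-O4 rises to a double bond.

One set of geometries, optimised at B3LYP-D3(BJ)/def2-SVP, serves both levels; each reaction energy is taken between the separate, relaxed molecules of the two sides; the comparison is of electronic energies in the gas phase. At B3LYP/def2-SVP this step's reaction energy is 25.5 kcal/mol; at B3LYP-D3(BJ)/def2-SVP it is 31.8 kcal/mol; the shift is +6.3 kcal/mol. Within the class, over 167 counted steps, the same change of level shifts the reaction energy by +5.4 kcal/mol in the median, by +3.8 kcal/mol to +6.6 kcal/mol in eight of ten; this step, one of those counted, lies inside that span. On a further step of the class, add 5.4 kcal/mol to the value at B3LYP/def2-SVP, and the result estimates its reaction energy at B3LYP-D3(BJ)/def2-SVP, with a margin of 1.6 kcal/mol, as far as that span reaches from the median; what the margin covers is the shift's spread among the counted steps, not the error of either level. Applied to this step, the rule turns 25.5 kcal/mol into 30.9 kcal/mol (plus 5.4 kcal/mol); at B3LYP-D3(BJ)/def2-SVP the calculation gives 31.8 kcal/mol; the difference, 0.9 kcal/mol, is inside the margin.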